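Which bonds have to be made and broken in `C/[CH:9]=[CH:5]/[CH:1]=[CH:6]\[C:4](c1ccoc1)=[C:8]=O>>C[C@H:9]1[CH:5]=[CH:1][CH:6]=[C:4](c2ccoc2)[C:8]1=O`? As drawn, from left to right, this step is a six-electron ring closure of a dienylketene to a cyclohexa-2,4-dienone. One bond forms, C8-C9, and none breaks outright. The reactant is an open chain that ends in a ketene: C8 carries the oxygen by a double bond and is doubly bonded to C4 as well. At the other end of the conjugated chain stands C9, which bears a methyl group and one hydrogen. C4 bears a furyl group, joined through a ring carbon that is not bonded to the ring oxygen. As drawn, C4 and C5 stand cis across C6-C1, and C1 and the methyl group stand trans across C5-C9. On the product side, C5-C9 drops to a single bond, C1-C5 rises to a double bond, C6-C1 drops to a single bond, C4-C6 rises to a double bond, and C8-C4 drops to a single bond. The product is a cyclic ketone with a six-membered ring in which every ring atom is carbon. C8 is its carbonyl carbon, flanked by C9 and by C4, which carries the furyl group. C9 is a stereocentre in the product, drawn with one configuration and bonded to C5, C8, the methyl group and hydrogen. Only the level of the energy changes: the geometries are those of B3LYP-D3(BJ)/def2-SVP; all energies are electronic energies in the gas phase; each reaction energy is taken between the reactant and the product, each at its lowest located minimum. The reaction energy of this step is -27.4 kcal/mol at M06-2X/def2-TZVP, -29.2 kcal/mol at ωB97M-V/def2-TZVP; the shift is -1.8 kcal/mol. Over 127 counted steps of this class, the median shift is -2.3 kcal/mol, with eight of ten between -3.1 kcal/mol and -1.8 kcal/mol; among those counted, this step lies at the upper end of that span. With a further step of this class in hand, the reaction energy at ωB97M-V/def2-TZVP is estimated as the one at M06-2X/def2-TZVP less 2.3 kcal/mol, with a margin of 0.8 kcal/mol (how far the span above reaches from its median); what the margin covers is the shift's spread among the counted steps, not the error of either level. Worked on this step, -27.4 kcal/mol less 2.3 kcal/mol makes -29.7 kcal/mol, against -29.2 kcal/mol at ωB97M-V/def2-TZVP; 0.5 kcal/mol apart, inside the margin.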